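The path starts at its reactant end, where two molecules share no bond and nothing has yet changed. The step as drawn is `Br[C:7]#[N+:3][O-:6].C[C:1](C)=[S:5]>>C[C:1]1(C)[O:6][N:3]=[C:7](Br)[S:5]1`. The step drawn here, read from left to right, is a 1,3-dipolar cycloaddition of a nitrile oxide to a thiocarbonyl group.

The nitrile oxide is `Br[C:7]#[N+:3][O-:6]`, an unbranched chain. C7 carries a bromine atom and no hydrogen, a triple bond joins C7 to N3, and a single bond joins N3 to O6. N3 bears a formal positive charge and O6 a formal negative charge, and the molecule as a whole is neutral. O6 has N3 as its one neighbour. The thiocarbonyl partner is thioacetone, `C[C:1](C)=[S:5]`. Its C1 carries two methyl groups and is double-bonded to S5, and S5 has C1 as its one neighbour. No other group stands on the reacting atoms, and neither molecule has a hydrogen on any of them: every hydrogen of the step sits on the two methyl groups bonded to C1.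

Five atoms take part: C7, N3 and O6 from the nitrile oxide, C1 and S5 from thioacetone. The carbon end of the nitrile oxide meets the sulfur, and its oxygen end meets the thiocarbonyl carbon. C7-S5 forms as a new bond, and O6-C1 forms as a new bond. Two bonds form in this way, and no atom leaves. S5-C1 drops to a single bond. C7-N3, a triple bond on the left of the arrow, is a double bond on the right. A single line joins O6 to N3 on both sides of the arrow. At the saddle point the reacting atoms form a ring of five atoms.

The product is `C[C:1]1(C)[O:6][N:3]=[C:7](Br)[S:5]1`. Its ring holds five atoms. C1 is bonded to O6 and S5, N3 to O6 and C7, and C7 to S5. Both formal charges are gone from the drawing. C1 now has four single bonds, to the two methyl groups, to O6 and to S5. C7 keeps its bromine atom and has S5 as a new neighbour beside N3.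

A bond's progress is the share made of its change in Wiberg bond order from end to end of the path; the energies, electronic, in the gas phase, at B3LYP-D3(BJ)/def2-SVP, count from the complex of the two partners. The barrier comes to 6.6 kcal/mol, the reaction energy to -38.9 kcal/mol. At the saddle point C7-S5 measures 2.52 Å (bond order 0.22) and O6-C1 measures 2.41 Å (bond order 0.17). On the mean the two forming bonds have come 20% of their way at the saddle point; the 64 steps of its class computed alike show a median of 23%, eight of ten between 18% and 24%: this step lies inside that span. Cut in two at their median reaction energy, -35.4 kcal/mol, these steps part so: the more downhill half has its saddle points at a median of 20%, the other half at 24%: in this class the bonds have come less far at the saddle points of the more downhill steps; this step is of the more downhill half. Three classes, computed alike and ordered by their median reaction energies, each with that median and, behind it, the median of how far the bonds have come at its saddle points: this step's class, 64 steps: -35.4 kcal/mol, 23%; a 1,3-dipolar cycloaddition of a nitrone to an imine, 62 steps: -12.4 kcal/mol, 44%; a 1,3-borotropic shift of an allylboron compound, 135 steps: +4.5 kcal/mol, 54%. On a next step of this step's class allow for 5 points to either side of the class's median: eight of ten or more of its steps lie within that; less far the more downhill that next step is. This step's reaction energy is better taken from ωB97M-V/def2-TZVP, which on the same geometries gives -49.0 kcal/mol. At ωB97M-V/def2-TZVP the median reaction energy for this step's class would be about -45 kcal/mol in place of -35.4 kcal/mol.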